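What did the forecaster have in front of it, and what was missing? It had the drawn reaction `C[O:4][CH2:1][C:8](C)(N)[N:6]=O>>C[C:8](N)=[CH2:1].C[O:4][N:6]=O`, the list of bonds that change, and the method to be used. It had no geometry, no energy and no frequency.

The structures alone say this much. In `C[O:4][CH2:1][C:8](C)(N)[N:6]=O` the methoxy oxygen O4 is bonded to the methylene carbon C1, and C1 is bonded to C8, which carries a methyl group, an amino group and the nitroso nitrogen N6. On the product side stand `C[C:8](N)=[CH2:1]` and `C[O:4][N:6]=O`. O4-N6 forms, C8-N6 breaks, C1-O4 breaks, and C8-C1 rises to a double bond. The reacting atoms O4, C1, C8 and N6 close a ring of four atoms at the transition state.

How would one get from there to a barrier? The forecaster reasoned that a four-center shift carries an intrinsic penalty, since the migrating oxygen would have poor orbital overlap on its way from carbon to nitrogen. It reasoned that the nitroso nitrogen would pull as an acceptor for O4. The forecaster argued that the amino group on C8 would push by stabilizing positive character there as N6 departs. Weighing penalty against push and pull, it expected the helpers to offset a good part of the cost. For the geometry, the forecaster pictured both breaking bonds as stretched beyond their normal lengths, and it expected the carbon-nitrogen bond to be the longer of the two. With the oxygen-nitrogen bond expected to be only partly made, the forecaster concluded that the saddle point would be central.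

What has to be known before anything else? Whether the stationary point is a true saddle point, and what moves in it. The optimised structure has a single imaginary frequency of 435i cm-1. Within that mode, C1-O4 makes up 64% of the stretching of the three forming and breaking bonds in the imaginary mode.

How long is the carbon-nitrogen bond to begin with, and how long at the top? The reactant minimum shows a C8-N6 distance of 1.54 Å at the reactant end of the path. The saddle point shows a C8-N6 distance of 2.14 Å at the transition state. On that length, the forecast of 2.08 Å for C8-N6 came out 0.06 Å too short, which counts as a hit.

And the carbon-oxygen bond? It starts with a C1-O4 distance of 1.41 Å at the reactant end of the path. At the top the computed geometry has a C1-O4 distance of 2.02 Å at the transition state. The forecast of 1.98 Å for C1-O4 came out 0.04 Å too short, which counts as a hit.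

The new bond is the remaining side of the ring that forms or breaks. The geometry at the top contains an O4-N6 distance of 1.97 Å, and the path ends with an O4-N6 distance of 1.39 Å at the product end of the path.

Lengths do not tell how far each bond has changed; a bond-order measure is needed. To fix the terms, by bond order is meant the Wiberg bond order in the IAO basis, by charge the IAO charge, at B3LYP-D3(BJ)/def2-SVP. By that measure, C8-N6 has covered 66% of the way to its product bond order at the transition state, and C1-O4 has covered 66% of the way to its product bond order. For the forming bond, O4-N6 has covered 42% of the way to its product bond order. Over the set, the three forming and breaking bonds have made 58% of their change in bond order on average. Where then does the saddle point lie along the path? The blind forecast that the transition state would be central holds: the transition state is central.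

How high is the saddle point? An energy needs a convention: the level is M06-2X/def2-TZVP//B3LYP-D3(BJ)/def2-SVP in the gas phase and the energies are given in electronic energy, unless something else is named; a barrier is counted from the minimum at the reactant end of the path. The two ends of the path are separated by a reaction energy in electronic energy between the minima at the two ends of the path at M06-2X/def2-TZVP//B3LYP-D3(BJ)/def2-SVP in the gas phase that comes to 17.6 kcal/mol. Does the height depend on the functional? In the calculation, keeping the structures of the saddle point and of the minima on both sides as B3LYP-D3(BJ)/def2-SVP gave them, the barrier in electronic energy above the minimum at the reactant end of the path in the gas phase is 51.0 kcal/mol at B3LYP-D3(BJ)/def2-SVP, 64.2 kcal/mol at ωB97M-V/def2-TZVP and 68.4 kcal/mol at M06-2X/def2-TZVP. Regarding the height, the blind forecast of 33.0 kcal/mol for the barrier in electronic energy above the minimum at the reactant end of the path at M06-2X/def2-TZVP//B3LYP-D3(BJ)/def2-SVP in the gas phase came out 35.4 kcal/mol too low.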